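A forecaster's first thought would go to the negatively charged carbon beside the positive nitrogen. The step as drawn runs `CC[C:3]#[N+:2][CH2-:4].C[C:8]#[C:5]C(F)F>>CC[C:3]1=[N:2][CH2:4][C:8](C)=[C:5]1C(F)F`. The step drawn here, read from left to right, is a 1,3-dipolar cycloaddition of a nitrile ylide to an alkyne. Partner A is `[CH2-:4][N+:2]#[C:3]CC`, which bears N2, C3 and C4, and partner B is `C[C:8]#[C:5]C(F)F`, which bears C5 and C8.

The drawing settles a good deal before any energy enters. C3 carries the ethyl group and C4 is the methylene end. C5 carries the difluoromethyl group and C8 carries the methyl group. C3-C5 and C4-C8 are the two bonds that form, and they close a five-membered ring that holds N2. C5 and C8 are joined by a triple bond in partner B and by a double bond in the product, and N2-C3 likewise goes from a triple bond in partner A to a double bond.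

The forecaster pictured a high-lying filled orbital on partner A, concentrated on C4, though that placement is probably mistaken: in such a nitrile ylide the orbital is usually largest on the nitrile carbon, C3. The difluoromethyl group was thought to lower the empty orbital of partner B. From these two points the forecaster inferred a figure for the barrier above the complex of the partners. The forecaster argued that C4, taken to be the nucleophilic end on that probably mistaken picture, would press harder on C8, with C4-C8 the shorter of the two forming bonds. C3 should have to bend to take on its new bond, and that should leave C3-C5 the longer one. The forecaster concluded that the transition state would be early, since the ring formation should be strongly exothermic.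

What has to be known to test all this? Three things: the height of the barrier, the length of each forming bond at the saddle point, and the state of the bonds there. An energy means little until its terms are fixed. The setting, unless another is named: electronic energy with zero-point energy, ωB97M-V/def2-TZVP//B3LYP-D3(BJ)/def2-SVP, the gas phase, with a barrier measured from the complex of the two partners.

Does the barrier depend on the surrounding medium? Going from the gas phase to the SMD (solvation model based on density) continuum model of acetonitrile at B3LYP-D3(BJ)/def2-SVP, in electronic energy, moves the barrier, counted from the complex of the two partners, by 0.3 kcal/mol: the two values count as about the same. Going from the gas phase to the SMD (solvation model based on density) continuum model of toluene at B3LYP-D3(BJ)/def2-SVP, in electronic energy, moves the barrier, counted from the complex of the two partners, by 0.4 kcal/mol: the two values count as about the same. And does it depend on the functional? Level after level on the same structures (the saddle point and the minima on both sides, from B3LYP-D3(BJ)/def2-SVP), the barrier in electronic energy with zero-point energy above the complex of the two partners in the gas phase reads 8.8 kcal/mol at B3LYP-D3(BJ)/def2-SVP, 9.9 kcal/mol at B3LYP/6-31G(d), 10.5 kcal/mol at ωB97X-D/def2-SVP, 11.1 kcal/mol at ωB97X-D/def2-TZVP and 9.7 kcal/mol at ωB97M-V/def2-TZVP. The blind forecast of 11.0 kcal/mol for the barrier in electronic energy with zero-point energy above the complex of the two partners at ωB97M-V/def2-TZVP//B3LYP-D3(BJ)/def2-SVP in the gas phase proved 1.3 kcal/mol too high, which counts as a hit.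

What kind of path carries that barrier? The path runs in one stage, and the saddle point has a single imaginary frequency of 273i cm-1. Between the two ends of this path the calculation has a reaction energy of -89.2 kcal/mol at ωB97M-V/def2-TZVP//B3LYP-D3(BJ)/def2-SVP in the gas phase, in electronic energy with zero-point energy, between the minima at the two ends of the path.

A length needs a yardstick. The finished ring offers one, with C3-C5 measuring 1.49 Å at the product end of the path and C4-C8 measuring 1.51 Å. Back at the saddle point, the optimised structure has C3-C5 measuring 2.44 Å at the transition state. The forecast of 2.55 Å for C3-C5 proved 0.11 Å too long, which counts as a hit. The same structure has C4-C8 measuring 2.55 Å. On that second distance, the forecast of 2.25 Å for C4-C8 proved 0.30 Å too short. The guess that C4-C8 would be the shorter of the two forming bonds did not hold.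

Distances alone describe only the geometry, and the bonding needs its own measure. By bond order is meant the Wiberg bond order in the IAO basis, by charge the IAO charge, at B3LYP-D3(BJ)/def2-SVP. What do the forming bonds look like on this measure? The transition state has C3-C5 with a bond order of 0.18 at the transition state and C4-C8 with a bond order of 0.19. And the bonds already present in the partners? There the calculation has C5-C8 with a bond order of 2.57 and C4-N2 with a bond order of 1.47.

How much of the whole change does that amount to? C3-C5 has made 17% of its change in bond order, and C4-C8 has made 18% of its change in bond order. On average the two forming bonds stand at 18% of their change in bond order, with a synchronicity of 0.96 at the transition state. As to where the saddle point lies along the path, the blind forecast that the transition state would be early holds: this is an early transition state.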